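`CCOC(=O)[C:1]1=[CH:4][O:6][C:9]1(C)C>>CCOC(=O)[C:1]([CH:4]=[O:6])=[C:9](C)C`

`C[C:9]1(C)[O:6][CH:4]=[C:1]1C(=O)C(F)(F)F>>C[C:9](C)=[C:1](C(=O)C(F)(F)F)[CH:4]=[O:6]`

As drawn, from left to right, either reaction is a four-electron ring opening of a 2H-oxete.

In both reactions the same ring opens in the same way. Each starting molecule is a ring of four atoms, three carbons and one oxygen, holding one carbon-carbon double bond. Around that ring, C1 and C4 are the double-bonded pair, O6 is joined to C4 and C9, and C9 is bonded back to C1. C4 carries a hydrogen and C9 carries two methyl groups, in the ethoxycarbonyl member and the trifluoroacetyl member alike. One bond breaks, O6-C9, and no bond forms between atoms that were apart. As drawn, O6-C4 rises to a double bond, C1-C9 rises to a double bond and C4-C1 drops to a single bond. The one group that is changed stands directly on C1, a ring atom whose bonds change: an ester group in the ethoxycarbonyl member, a ketone carbonyl bearing a trifluoromethyl group in the trifluoroacetyl member. In each case the carbonyl carbon of that group is the atom attached to C1. Both products are open chains: C4 and O6 are now an aldehyde on C1, and C1 is double-bonded to C9, which keeps its two methyl groups.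

A barrier means, for both members, the height above the reactant at its lowest located minimum; which barrier is the lower is said only for gaps over 1.0 kcal/mol; the barriers are told in electronic energy, in the gas phase; one set of geometries, from B3LYP-D3(BJ)/def2-SVP, serves both levels.

The ethoxycarbonyl member comes to a barrier of 26.2 kcal/mol at M06-2X/def2-TZVP, the trifluoroacetyl member to one of 24.8 kcal/mol; the trifluoroacetyl member's is the lower by 1.4 kcal/mol.

At ωB97M-V/def2-TZVP the barrier is 23.7 kcal/mol for the ethoxycarbonyl member and 22.4 kcal/mol for the trifluoroacetyl member; the gap is 1.3 kcal/mol, and the lower barrier is the trifluoroacetyl member's.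

Going from M06-2X/def2-TZVP to ωB97M-V/def2-TZVP, the barrier of the ethoxycarbonyl member moves by -2.5 kcal/mol, that of the trifluoroacetyl member by -2.4 kcal/mol; the gap between the two, counted as the trifluoroacetyl member's barrier less the ethoxycarbonyl member's, changes from -1.4 kcal/mol to -1.3 kcal/mol, by 0.1 kcal/mol.

For the 368 pairs counted in this class, which 264 reactions make up, the median size of a barrier's move is 2.6 kcal/mol, that of a gap's move 0.2 kcal/mol; 0.4 kcal/mol or less holds for eight of ten gaps; counted over the 296 pairs whose gap is called at M06-2X/def2-TZVP: the same order at ωB97M-V/def2-TZVP in 288, the other order in none, too close to call in 8; this pair is among those counted.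

For a further pair of this class, carry the gap over from M06-2X/def2-TZVP to ωB97M-V/def2-TZVP unchanged and allow 0.4 kcal/mol, which covers eight cases of ten; the barriers themselves move at least twice as far: 2.6 kcal/mol in the median against 0.2 kcal/mol; how true either level is lies outside these numbers.

This pair's own move of the gap, 0.1 kcal/mol, lies within the 0.4 kcal/mol of eight in ten; the trifluoroacetyl member has the lower barrier at M06-2X/def2-TZVP and at ωB97M-V/def2-TZVP alike: the order holds.

How often such an estimate holds was counted on some computed cases of the class; for further cases it may hold less often.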